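Seeing `C1CCCCN1S(=O)(c1cc2[C@H](N(n3ccnc3C)[C:6](=[O:2])[O:1][C:8](C)([CH3:5])C)[C@H](C(C)(Oc2cc1)C)O)=O>>CC1(C)[C@@H]([C@@H](N([C:6](=[O:1])[OH:2])n2ccnc2C)c2cc(S(N3CCCCC3)(=O)=O)ccc2O1)O.C[C:8](=[CH2:5])C`, the forecaster thought of a single cyclic elimination. The reaction is a loss of isobutene from a tert-butyl carbamate.

In the reactant, C6 carries O2 as its carbonyl oxygen and O1 as the link to the tertiary carbon C8. C5 is one of the three methyl carbons on C8, and H5 sits on C5. The nitrogen on C6 also bears an imidazole ring and a ring carbon of a fused bicycle, which carries the hydroxyl group and the sulfonamide. In the product `C1CCN(CC1)S(=O)(c1ccc2OC(C)([C@H](O)[C@@H](N([C:6]([OH:2])=[O:1])n3c(C)ncc3)c2c1)C)=O`, O2 bears the former H5, and the other product is isobutene `C[C:8](C)=[CH2:5]`, with C5 and C8 joined by its double bond. O2-H5 forms, and O1-C8 and C5-H5 break. C6-O2 drops to a single bond, while C6-O1 and C8-C5 each rise to a double bond.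

The forecaster pictured O2 reaching back for H5 while O1-C8 breaks. It expected a strongly polar transition state. O1-C8 should stretch well ahead of the proton transfer, and that would leave a fragment like a tert-butyl cation beside a carbamate-like anion. The forecaster reasoned that three alkyl groups on C8 would stabilise the positive charge. The forecaster thought the carbamate nitrogen would donate into C6 and make O2 more basic, which should lower the barrier a little. The forecaster reasoned that the imidazole ring and the ring carbon would weaken this donation. That withdrawal should also make the departing carboxylate a better leaving group, so the two effects should roughly cancel. The sulfonamide, the hydroxyl group and the ring skeleton should matter little. The forecaster reasoned that the gas phase would do nothing to stabilise the ion-pair character, and it thought that lack would show in the barrier. The forecaster expected O1-C8 to be strongly elongated at the transition state. C5-H5 should be moderately stretched, because the proton transfer should come behind the heavy-atom cleavage and be under way at the saddle point.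

Now the calculation. For all that comes next, gas-phase electronic energy is meant, measured from the starting minimum. The origin of energies and coordinates is a neural network potential named OrbMol v2. The potential approximates ωB97M-V with def2-TZVPD. The electronic energies were corrected by a small network taught on like steps at the potential's target DFT level.

The step comes with a barrier of 37.4 kcal/mol. The blind guess of 39.0 kcal/mol for the barrier was 1.6 kcal/mol too high. Next comes a 10.8 kcal/mol reaction energy between the path's two minima, with the products still together as one complex. One starting conformer lies behind the barrier.

Now the bonds themselves. Wiberg bond orders stem from GFN2-xTB. Around C6 and along C8-C5, the calculated structure shows a C6-O2 bond order of 1.38 in the transition structure, a C6-O1 bond order of 1.44 and a C8-C5 bond order of 1.36. The bonds that form or break carry an O2-H5 bond order of 0.24, an O1-C8 bond order of 0.15 and a C5-H5 bond order of 0.57.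

In lengths, the new bond to H5 shows O2-H5 of length 1.46 Å in the transition state and an O2-H5 distance of 0.98 Å at the path's product end. The link between O1 and the tertiary carbon shows O1-C8 measuring 1.48 Å at the path's reactant end and an O1-C8 distance of 2.30 Å in the transition structure. The guess of 2.35 Å for O1-C8 proved 0.05 Å too long. The methyl hydrogen on C5 shows C5-H5 of length 1.09 Å in the path's first minimum and a C5-H5 distance of 1.23 Å in the transition structure. The forecast of 1.30 Å for C5-H5 lay 0.07 Å too long. Zero-point energy is left out of the electronic energies, and a hydrogen moves in this step.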